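Which groups sit on and next to the reacting atoms in `C[C:4](=O)[O:5]/[CH:3]=[N:6]/c1ccccc1>>C[C:4](=O)[N:6](c1ccccc1)[CH:3]=[O:5]`?

In the reactant, C3 bears one hydrogen, a single bond to O5 and a double bond to N6. N6 carries a phenyl group beside its link to C3. O5 joins C3 to C4, and C4 is the carbonyl carbon of an acetyl group, with a methyl group and a doubly bonded oxygen on it. The step drawn here, read from left to right, is a Mumm rearrangement.

Which bonds change? Four bonds among the four labelled atoms change. N6-C4 forms and O5-C4 breaks, so the acetyl group passes from O5 to N6. C3-O5 rises to a double bond, and C3-N6 drops to a single bond.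

What stays in place? The methyl group and the carbonyl oxygen remain on C4, the phenyl group remains on N6, and the hydrogen remains on C3. One molecule stands on each side of the arrow, with the same atoms on both sides and no formal charge on either.

What is new in the product? In `C[C:4](=O)[N:6]([CH:3]=[O:5])c1ccccc1`, N6 bears three carbon groups: the phenyl group, the acetyl group and a formyl group. That formyl group is C3 with its hydrogen, now carrying O5 as its carbonyl oxygen. O5 has one neighbour where it had two, and N6 has three neighbours where it had two. C3 and C4 each have three neighbours on both sides.

Electronic energies in the gas phase, barriers from the reactant at its lowest located minimum; both levels on geometries from B3LYP-D3(BJ)/def2-SVP. -0.9 kcal/mol: by so much this step's barrier moves from B3LYP/def2-SVP, 19.5 kcal/mol, to B3LYP-D3(BJ)/def2-SVP, 18.6 kcal/mol. Its class, 96 steps computed alike, has a median of -0.9 kcal/mol for that change, with eight of ten from -1.9 kcal/mol to +0.3 kcal/mol: this step lies inside that span. For a next step of this class computed alike: add the class's median to the barrier at B3LYP/def2-SVP and allow for 1.2 kcal/mol: in eight of ten or more of these steps the sum lay that near the barrier at B3LYP-D3(BJ)/def2-SVP. On this step itself 19.5 kcal/mol with the median added gives 18.6 kcal/mol, 0.0 kcal/mol from the 18.6 kcal/mol at B3LYP-D3(BJ)/def2-SVP: within that allowance; taken as it is, the barrier at B3LYP/def2-SVP misses that at B3LYP-D3(BJ)/def2-SVP by 0.9 kcal/mol; this step is itself among the 96 steps counted.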